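Notes on this step, structures as drawn: `COC[CH:2]=[CH2:9].Fc1cc(F)cc([C:4](=[O:5])[O:3][OH:1])c1>>COC[C@H:2]1[CH2:9][O:1]1.Fc1cc(F)cc([C:4]([OH:5])=[O:3])c1`. On the alkene side, C2 carries one hydrogen and a methoxymethyl group, so an ether oxygen stands one carbon away from C2. C9 is a plain methylene end with two hydrogens. On the peroxy acid side, C4 is the carbonyl carbon: double-bonded to O5, single-bonded to O3, and attached to a phenyl ring whose two fluorines are both meta to the carbon bearing C4. O3 is linked to O1 through the peroxide bond, and O1 carries H1.

Now the product side. O1 ends up on both C2 and C9, which gives the epoxide `COC[C@H:2]1[CH2:9][O:1]1`. An epoxide is a three-membered ring of two carbons and one oxygen. C2 becomes a stereocentre, and the product is drawn as one enantiomer. What remains of the peroxy acid is the carboxylic acid `[O:3]=[C:4]([OH:5])c1cc(F)cc(F)c1`, with the former H1 on O5 and with O3 as the carbonyl oxygen.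

Bookkeeping: three bonds form, two break, and three further bonds change order as drawn. The alkene gives up its double bond, so C9-C2 drops to a single bond. C4 keeps both of its oxygens, but the double bond passes from O5 to O3. H1 has to reach O5, and O5 stands three bonds along from O1, through O3 and C4. So the oxygen handed to the alkene and the hydrogen handed along the acid are both part of the same step.

How high is the barrier for all of this?

Each number in a solvent rests on single points at the gas-phase geometries, in electronic energy at B3LYP-D3(BJ)/def2-SVP, and is set against the gas phase; the barrier is counted from the complex of the two partners; up to 0.5 kcal/mol counts as about the same. For this step the calculation gives a barrier of 20.8 kcal/mol in the gas phase. In acetonitrile the conductor-like model lowers the barrier by 1.6 kcal/mol and SMD lowers it by 0.7 kcal/mol. H1 ends on O5, and O1 ends on carbon. In toluene the conductor-like model lowers the barrier by 0.8 kcal/mol and SMD lowers it by 0.3 kcal/mol: the second counts as about the same as in the gas phase. Of the two solvents in the conductor-like model, acetonitrile gives the lower barrier, by 0.8 kcal/mol. C4 stays on the phenyl ring in both drawn structures. Charges are IAO charges. The named atoms are C2 and C9 of the alkene, the peroxide oxygens O1 and O3, the carbonyl carbon C4 with its oxygen O5, and the hydrogen H1; at them C9-O1, C2-O1 and H1-O5 form, O1-H1 and O1-O3 break, O3-C4 rises to a double bond, and C9-C2 and C4-O5 drop to single bonds. At the transition state the named atoms bear about as much charge, signs aside, as at the reactant end of the path. Of every 100 steps computed alike whose named atoms bear about as much charge, signs aside, at the transition state, acetonitrile in the conductor-like model lowers the barrier in 46, leaves it about the same in 36 and raises it in 18: this step is one of the 46 with the lower barrier; in SMD acetonitrile lowers this step's barrier.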